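In the reactant `C[C:8](=[C:4]=O)/[CH:6]=[CH:7]/O` the reacting atoms form one chain, C4, C8, C6 and C7. C4 is the central carbon of a cumulated unit: it is doubly bonded to an oxygen atom on one side and to C8 on the other. C8 carries a methyl group and is singly bonded to C6. C6 bears a hydrogen atom and is doubly bonded to C7, and C7 bears a hydroxyl group. The two ends of the chain, C4 and C7, are not joined in the reactant.

In the product `C[C:8]1=[CH:6][CH:7](O)[C:4]1=O` they are joined. The bond C7-C4 forms, and the drawn product holds a ring of four carbon atoms. Along the chain, C8-C4 drops to a single bond, C8-C6 rises to a double bond and C7-C6 drops to a single bond. The oxygen atom on C4 stays doubly bonded and becomes the carbonyl oxygen of the ring, while the hydroxyl group remains on C7 and the methyl group on C8. At the saddle point the reacting atoms form a ring of four atoms. That saddle point and the minima on either side of it were optimised at B3LYP-D3(BJ)/def2-SVP in the gas phase; each further level enters as a single point on those geometries.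

What remains open is a matter of energy. How high is the climb to the saddle point at the level of the geometries, and by how much does the number move when the level is exchanged? A convention comes before any value: barriers are counted from the minimum at the reactant end of the path; unless something else is named they are given in electronic energy, in the gas phase, at B3LYP-D3(BJ)/def2-SVP.

For the ring closure the calculation yields a barrier of 24.2 kcal/mol in electronic energy above the minimum at the reactant end of the path at B3LYP-D3(BJ)/def2-SVP in the gas phase. The two minima are linked by a reaction energy in electronic energy between the minima at the two ends of the path at B3LYP-D3(BJ)/def2-SVP in the gas phase that comes to 2.2 kcal/mol.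

Next in the sequence is a single point that returns a barrier of 26.7 kcal/mol in electronic energy above the minimum at the reactant end of the path at M06-2X/def2-TZVP//B3LYP-D3(BJ)/def2-SVP in the gas phase. Set against the starting value, in electronic energy in the gas phase, the change from B3LYP-D3(BJ)/def2-SVP to M06-2X/def2-TZVP//B3LYP-D3(BJ)/def2-SVP raises the barrier, counted from the minimum at the reactant end of the path, by 2.5 kcal/mol. For the two end points this treatment has a reaction energy in electronic energy between the minima at the two ends of the path at M06-2X/def2-TZVP//B3LYP-D3(BJ)/def2-SVP in the gas phase that comes to 0.8 kcal/mol.

The remaining single point assigns the same closure a barrier of 25.1 kcal/mol in electronic energy above the minimum at the reactant end of the path at ωB97M-V/def2-TZVP//B3LYP-D3(BJ)/def2-SVP in the gas phase. Its companion quantity is a reaction energy in electronic energy between the minima at the two ends of the path at ωB97M-V/def2-TZVP//B3LYP-D3(BJ)/def2-SVP in the gas phase that comes to -1.6 kcal/mol. As for the displacement of the barrier, in electronic energy in the gas phase, the change from B3LYP-D3(BJ)/def2-SVP to ωB97M-V/def2-TZVP//B3LYP-D3(BJ)/def2-SVP moves the barrier, counted from the minimum at the reactant end of the path, by 0.9 kcal/mol, which counts as about the same.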